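A: Here is the step as drawn: `CC(C)C[CH2:2][C:6][O:3]C>>CC(C)C/[CH:2]=[CH:6]\[O:3]C`. Start on the left, with `C[O:3][C:6][CH2:2]CC(C)C`. C6 has only two neighbours, O3 of the methoxy group and C2, and it carries no hydrogen.

B: Does the oxygen carry anything besides?

A: O3 carries the methyl group on its other side, and C6 is the only other atom bonded to it.

B: And next to C6?

A: C2 is a methylene carbon. It carries H2, a second hydrogen and the isobutyl chain.

B: How is the chain built?

A: A methylene carbon sits on C2, and then comes a carbon with two methyl groups. None of these atoms has a label in the reaction.

B: What does the right side show?

A: In `C[O:3]/[CH:6]=[CH:2]\CC(C)C` the former H2 stands on C6, while C2 keeps its other hydrogen and the chain. O3 still links C6 to the methyl group.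

B: Which bonds are touched?

A: H2-C2 breaks and H2-C6 forms. C2-C6 rises to a double bond.

B: How would you name the step?

A: The step drawn here, read from left to right, is a 1,2-shift of hydrogen in a singlet carbene.

B: Good. Then we follow H2 along the path. Which conventions apply?

A: What follows is electronic energy at B3LYP-D3(BJ)/def2-SVP in the gas phase wherever nothing else is named, with each barrier counted from the minimum at the reactant end of the path. By bond order is meant the Wiberg bond order in the IAO basis, by charge the IAO charge.

B: Look at H2 between C2 and C6. Where does it stand on the way up?

A: 28% into the stretch of the path in which the bonds change, the electronic energy at B3LYP-D3(BJ)/def2-SVP in the gas phase stands at 12.6 kcal/mol above the minimum at the reactant end of the path; H2-C6 is 1.52 Å long (bond order 0.20), H2-C2 is 1.19 Å long (0.71).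

B: Now C2 and C6 with H2 between them at the top. Where does the transition state lie?

A: The transition state lies at 52% of the stretch of the path in which the bonds change.

B: How high does it stand?

A: The calculation gives a barrier in electronic energy above the minimum at the reactant end of the path at B3LYP-D3(BJ)/def2-SVP in the gas phase that comes to 19.7 kcal/mol. Beside it stands a barrier in electronic energy above the minimum at the reactant end of the path at ωB97M-V/def2-TZVP//B3LYP-D3(BJ)/def2-SVP in the gas phase that comes to 20.7 kcal/mol.

B: How far have the bond changes come at that point?

A: Judged by how far the bond changes have come at the transition state, 51% on average (under 40% early, over 60% late), the transition state is central; the per cent of the stretch says where it lies on the way, which is another measure. The path has a single stage.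

B: Now the descent, still watching H2 between C2 and C6. Where does it stand there?

A: 93% into the stretch of the path in which the bonds change, the electronic energy at B3LYP-D3(BJ)/def2-SVP in the gas phase stands at 3.1 kcal/mol below the minimum at the reactant end of the path; H2-C6 is 1.14 Å long (bond order 0.87), H2-C2 is 1.75 Å long (0.06). The point at 93% of that stretch is not the path's end: its energy stands 39.9 kcal/mol above the minimum at the product end of the path. The step as a whole comes out with a -43.0 kcal/mol reaction energy in electronic energy between the minima at the two ends of the path at B3LYP-D3(BJ)/def2-SVP in the gas phase.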